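In `CC[N+:9](=[CH2:2])[C-:6](C#N)[C:4](CC(C)C)=[O:7]>>CC[N:9]1[CH2:2][O:7][C:4](CC(C)C)=[C:6]1C#N`, how far has the new C2-O7 bond come at the transition state, and what does it cost to get there?

As drawn, from left to right, this step is a ring closure of an acyl azomethine ylide to a 4-oxazoline.

Start with what the drawing alone can tell. In the reactant, C2 is a methylene end, doubly bonded to N9, and N9 carries an ethyl group and the formal positive charge. C6, next to N9, carries the formal negative charge and a cyano group. C4 is joined to C6, bears a branched alkyl chain and is doubly bonded to O7. The product holds a five-membered ring and no formal charges. One bond forms, C2-O7, and the drawing shows none breaking. N9-C2 drops to a single bond, C4-O7 drops to a single bond, and C6-C4 rises to a double bond.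

Those are the two ends, and the drawing leaves the path between them open. How close are the two atoms that meet at the transition state? How far have the other bonds moved by then? Do the meeting atoms change their charge on the way?

A prior question comes up: is there a genuine saddle point at all? The structure located by the calculation has a single imaginary frequency of 268i cm-1. How close are the atoms there? That structure has C2-O7 measuring 2.02 Å at the transition state, and the ring of the product has C2-O7 measuring 1.45 Å at the product end of the path.

A distance is one measure, and bond orders and charges are two others. Bond orders are Wiberg bond orders in the IAO basis and charges are IAO charges, at B3LYP-D3(BJ)/def2-SVP.

How much of the bond change has happened? C2-O7 stands at 35% of its change in bond order at the transition state, and the structure has C2-O7 with a bond order of 0.38. What of the other bonds? The transition state has N9-C2 with a bond order of 1.45, C4-O7 with a bond order of 1.44 and C6-C4 with a bond order of 1.35.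

Which of the meeting atoms changes its charge? The path opens with a charge of -0.19 e on C2 at the reactant end of the path and a charge of -0.48 e on O7. The saddle point then carries a charge of -0.02 e on C2 at the transition state and a charge of -0.45 e on O7.

Where does this place the structure between the two ends, and is there any stop along the way? This is an early transition state, and the path has a single stage.

That leaves the cost. The setting, unless another is named: electronic energy, M06-2X/def2-TZVP//B3LYP-D3(BJ)/def2-SVP, the gas phase, with a barrier measured from the minimum at the reactant end of the path. How high is the climb? The calculation gives a 9.5 kcal/mol barrier at M06-2X/def2-TZVP//B3LYP-D3(BJ)/def2-SVP in the gas phase, in electronic energy, above the minimum at the reactant end of the path. And where does the step end? It closes with a reaction energy of -8.1 kcal/mol at M06-2X/def2-TZVP//B3LYP-D3(BJ)/def2-SVP in the gas phase, in electronic energy, between the minima at the two ends of the path.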